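`[nH]1c2ccc(C#N)cc2c(c1)C[CH2:9][C@H:7]1[CH2:6][C@H:2]([CH2:3][CH2:1][NH:4]1)[CH2:8]c1ccccc1`

The part that moves is the saturated ring C7-C6-C2-C3-C1-N4 of this molecule: `[nH]1c2ccc(C#N)cc2c(c1)C[CH2:9][C@H:7]1[CH2:6][C@H:2]([CH2:3][CH2:1][NH:4]1)[CH2:8]c1ccccc1`. The step is a piperidine ring leaving its chair. All bonds stay as drawn, and only the torsions about them alter. C7 is bonded to N4 and carries C9, the carbon that opens the chain running to the indole with its nitrile; C2 carries C8, the carbon that links the benzene ring, and C6 lies between C7 and C2. The chair is the one in which C9 on C7 is equatorial, C8 on C2 is equatorial and H4 on N4 is axial. The ring starts as a chair and ends as a twist-boat. The origin of both geometries and energies is OrbMol v2, which is a neural network potential.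

The forecaster began from the large groups, C9 on C7 and C8 on C2, which both lay equatorial, and judged that this comfortable start had nearly everything to lose on leaving the chair. The baseline was a saturated carbon ring, whose half-chair-like crossing point forced ring atoms towards a plane and eclipsed the bonds around C6, C2 and C3, and that eclipsing was taken to set most of the barrier. N4 was thought to soften this a little, for its carbon-nitrogen bonds were shorter but it had a hydrogen fewer to eclipse and torsions about those bonds cost less, which put the estimate a little under the all-carbon value. A small amount then went back on, as both substituents had to swing through less ideal positions and the branched carbons paid more than plain methylene carbons if the eclipsing sat around C6 and C2. The forecaster also reckoned that axial H4 started a little above the best orientation at nitrogen, so that relaxation in the twist-boat could recover a little energy. The twist-boat was pictured as keeping both groups roughly pseudo-equatorial, free of any severe flagpole clash, though the pair fitted it imperfectly. The nitrile-bearing indole and the benzyl ring were treated as spectators, whose dispersion contact with the ring changed little unless folding was disrupted.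

The calculation traces the ring from the chair over a saddle point into the twist-boat. The potential mimics ωB97M-V in def2-TZVPD. In the chair the ring's puckering amplitude is 0.54 Å, at the transition state 0.56 Å, in the twist-boat 0.72 Å. In the chair the sum of the three bond angles at N4 is about 330°, at the transition state 330°, in the twist-boat about 330°. Counting starts at the starting minimum, in gas-phase electronic energy. The ring crosses a barrier of 11.5 kcal/mol. The barrier rests on one initial conformer. The second minimum sits 6.8 kcal/mol above the first. From the twist-boat the ring meets a barrier of 4.7 kcal/mol for the way back. Other ways out of this chair, and the other chair, were not computed. The forecast can now be judged on both energies. The guess for the barrier, 10.5 kcal/mol, turned out 1.0 kcal/mol too low. On end minus start the forecaster offered 6.0 kcal/mol, which is 0.8 kcal/mol too low.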